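Exam question: describe the path of the reaction `C1CC1[N+:7](=[CH2:2])[O-:8].O=C[CH:3]=[CH2:1]>>O=C[C@@H:3]1[CH2:2][N:7](C2CC2)[O:8][CH2:1]1` from its two reactants to its product and state the barrier.

The ring in which the bonds change holds five atoms: C2, N7, O8, C1 and C3. Three of them come from the first reactant, `C=[N+]([O-])C1CC1`, and two from the second, `C=CC=O`. The step drawn here, read from left to right, is a 1,3-dipolar cycloaddition of a nitrone to an alkene.

In the nitrone, C2 is a methylene end with a double bond to N7. N7 carries the formal positive charge and a cyclopropyl group, and O8, bonded to N7, carries the formal negative charge. In the alkene, C3 bears the formyl group and has a double bond to C1, which is a methylene end. The product `O=C[C@H:3]1[CH2:1][O:8][N:7](C2CC2)[CH2:2]1` is a five-membered ring that runs N7, O8, C1, C3, C2 and back to N7. N7 keeps its cyclopropyl group, C3 keeps its formyl group, and neither formal charge remains. The carbonyl group of the formyl substituent is drawn alike on both sides.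

Two bonds form, C2-C3 and O8-C1. C2-N7 drops to a single bond, and C3-C1 drops to a single bond.

For the bonds, bond orders are Wiberg bond orders in the IAO basis and charges are IAO charges. For the energies, the level is B3LYP-D3(BJ)/def2-SVP in the gas phase, the energies are given in electronic energy and a barrier is counted from the complex of the two partners, unless something else is named.

C2 and C3 are the atoms to look at, with O8 and C1 beside them, and in the calculation at 27% of the stretch of the path in which the bonds change, the electronic energy at B3LYP-D3(BJ)/def2-SVP in the gas phase is 7.0 kcal/mol above the complex of the two partners, with C2-C3 at 2.48 Å (bond order 0.13), O8-C1 at 2.21 Å (0.21).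

The formyl group on C3 is the reference group for the shape of the transition state, which is endo and s-trans. Where does the transition state lie? The transition state comes at 53% of the stretch of the path in which the bonds change. How far have the bond changes come there? Judged by how far the bond changes have come at the transition state, 42% on average (under 40% early, over 60% late), the transition state is central; the per cent of the stretch says where it lies on the way, which is another measure.

How high is the barrier? The calculation gives a barrier of 11.7 kcal/mol at B3LYP-D3(BJ)/def2-SVP in the gas phase, in electronic energy, above the complex of the two partners. Beside it stands a barrier of 14.2 kcal/mol at ωB97M-V/def2-TZVP//B3LYP-D3(BJ)/def2-SVP in the gas phase, in electronic energy, above the complex of the two partners. The path runs in one stage.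

C2-C3 and O8-C1 are the bonds to look at again, and in the calculation at 99% of the stretch of the path in which the bonds change, the electronic energy at B3LYP-D3(BJ)/def2-SVP in the gas phase is 13.2 kcal/mol below the complex of the two partners, with C2-C3 at 1.63 Å (bond order 0.90), O8-C1 at 1.49 Å (0.91). At 99% of that stretch the path is not yet at its end: the energy there lies 3.9 kcal/mol above the minimum at the product end of the path. The whole step has a reaction energy of -17.1 kcal/mol at B3LYP-D3(BJ)/def2-SVP in the gas phase, in electronic energy, between the minima at the two ends of the path.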